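Bonds to sort out, working from `N[C:9](N/[C:3](N)=[CH:7]/O)=[O:8]>>N[C@:9]12N[C@@:3]1(N)[C@@H:7](O)[O:8]2`: C9-C3 forms, C7-O8 forms, C3-C7 drops to a single bond and C9-O8 drops to a single bond. The bonds that change in this step: a carbon-carbon bond forms, a carbon-oxygen bond forms, a carbon-carbon double bond becomes a single bond and a carbon-oxygen double bond becomes a single bond; the members of its class, steps that start from one molecule, drawn from a public data set and recomputed here, share this pattern. The class takes in which changing bonds share an atom and leaves out all else in a structure; in size the members go up to 9 non-hydrogen atoms.

Reactant first, for my own reference: a neutral open-chain urea. C9 is its carbonyl carbon, double-bonded to O8, and it carries an amino group and a linking nitrogen with one hydrogen on it. That linking nitrogen runs on to C3, an alkene carbon with an amino group of its own. The other alkene carbon, C7, bears a hydroxyl group and a hydrogen, which makes the C3 and C7 unit an enol. At the saddle point the reacting atoms C9, C3, C7 and O8 form a ring of four atoms. The product is a neutral bicycle whose two new rings share the new C9-C3 bond: a three-membered ring completed by the linking nitrogen, and a four-membered ring of C9, C3, C7 and O8. O8 is now a ring ether oxygen, C7 a ring carbon with hydroxyl and hydrogen on it, and C9 and C3 are each bonded to four neighbours, with their amino groups in place. C9, C3 and C7 are drawn as stereocentres.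

Geometries from B3LYP-D3(BJ)/def2-SVP; on them electronic energies in the gas phase, barriers from the minimum at the reactant end of the path. The barrier of this step: 96.0 kcal/mol at M06-2X/def2-TZVP; 93.3 kcal/mol at ωB97M-V/def2-TZVP; the move, -2.7 kcal/mol. Eight of ten of the 118 steps of its class computed alike show a move between -2.7 kcal/mol and -0.7 kcal/mol, with a median of -1.8 kcal/mol: this step lies at the lower edge of that span. Take the barrier at M06-2X/def2-TZVP of a next step computed alike and add the median of its class; the barrier at ωB97M-V/def2-TZVP should lie within 1.1 kcal/mol of that: the sum lay that near in eight of ten or more of the steps counted. With nothing added this step's barriers at M06-2X/def2-TZVP and at ωB97M-V/def2-TZVP lie 2.7 kcal/mol apart; adding the median gives 94.2 kcal/mol and leaves 0.9 kcal/mol: within the allowance. This step is itself among the 118 steps counted.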